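The reaction as drawn is `CO/[CH:6]=[CH:4]/[O:8][CH2:1]/[CH:7]=[CH:3]\C>>CO[C@H:6]([C@@H:3](C)[CH:7]=[CH2:1])[CH:4]=[O:8]`. Take the left side as a chemist reads it on the board. C6 carries a methoxy group and is double-bonded to C4. C4 carries O8, the ether oxygen, and O8 is also joined to C1, a methylene carbon. C1 is joined to C7, and C7 is double-bonded to C3, which carries a methyl group. This is an allyl vinyl ether, with one alkene on each side of O8. The two ends of the chain, C6 and C3, each carry one substituent. The methoxy group and O8 are drawn trans across the C6-C4 double bond, and C1 and the methyl group are drawn cis across the C7-C3 double bond.

Now the right side. C6 keeps its methoxy group and is bonded to both C3 and C4. C4 is an aldehyde carbon, with O8 as its carbonyl oxygen. C3 keeps its methyl group and also carries a vinyl group, made up of C7 and C1. C6 and C3 are neighbouring stereocentres in the drawn product. Comparing the two sides, one carbon-carbon bond forms, one carbon-oxygen bond breaks, and both double bonds change places. The two ends of the chain are joined, and the allyl part comes away from oxygen. At the saddle point of this step, the reacting atoms form a ring of six atoms, in a boat shape.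

Each number in a solvent rests on single points at the gas-phase geometries, in electronic energy at B3LYP-D3(BJ)/def2-SVP, and is set against the gas phase; the barrier is counted from the minimum at the reactant end of the path; up to 0.5 kcal/mol counts as about the same. For this rearrangement, the calculation gives a barrier of 27.1 kcal/mol in the gas phase. The new bond in this step joins C6 to C3. For acetonitrile, the conductor-like model lowers the barrier by 1.6 kcal/mol; SMD lowers it by 0.9 kcal/mol. C3 bears the methyl group on both sides of the arrow. For toluene, the conductor-like model lowers the barrier by 0.8 kcal/mol; SMD lowers it by 0.5 kcal/mol: the second counts as about the same as in the gas phase. C6 bears the methoxy group on both sides of the arrow. Of the two solvents in the conductor-like model, acetonitrile gives the lower barrier, by 0.8 kcal/mol. O8 ends up as the aldehyde oxygen on C4. Charges are IAO charges. The labelled atoms are the chain as drawn, C6, C4, O8, C1, C7 and C3: at them C6-C3 forms, O8-C1 breaks, C4-O8 rises to a double bond, C1-C7 rises to a double bond, C6-C4 drops to a single bond and C7-C3 drops to a single bond. Signs aside, the labelled atoms bear 0.22 e more charge at the transition state than at the reactant end of the path. Take 100 steps computed alike whose labelled atoms bear over 0.10 e more charge, signs aside, at the transition state: acetonitrile in the conductor-like model lowers the barrier in 64 of them, leaves it about the same in 21 and raises it in 15; this step is among the 64 with the lower barrier; in SMD acetonitrile lowers this step's barrier.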